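`COC/[CH:9]=[CH:3]/[CH2:1][SiH3:2]>>COC[C@H:9]([CH:3]=[CH2:1])[SiH3:2]`

`FC(F)(F)c1ccc(/[CH:9]=[CH:3]/[CH2:1][SiH3:2])cc1>>FC(F)(F)c1ccc([C@@H:9]([CH:3]=[CH2:1])[SiH3:2])cc1`

Each of the two reactions drawn here, read from left to right, is a 1,3-silyl shift of an allylsilane.

The same three-carbon chain runs through both reactions: C1, C3 and C9. In each reactant, C1 is a methylene carbon that carries the silyl group, which is Si2 with its three hydrogens, and C3 and C9 share the double bond. In both reactions the Si2-C9 bond forms and the Si2-C1 bond breaks. C3-C9 drops to a single bond, and C1-C3 rises to a double bond. Nothing enters from outside: each molecule turns into an isomer of itself.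

The one group that differs stands on C9, directly on the atom that gains the bond to silicon. In the methoxymethyl member, C9 is bonded to a methylene carbon, which carries an oxygen capped by a methyl group. In the 4-(trifluoromethyl)phenyl member, C9 is bonded to a benzene ring, and a trifluoromethyl group stands on the ring carbon opposite that point of attachment.

Each product is again an allylsilane, now with a vinyl group made of C1 and C3 joined to C9. C9 bears that vinyl group, the silyl group, one hydrogen and the varied group, and is drawn as a stereocentre.

No structure is optimised anew for the other kind of energy: geometries and harmonic frequencies are those of B3LYP-D3(BJ)/def2-SVP; both members' barriers are counted from the reactant at its lowest located minimum; the level and the medium stay the same throughout: B3LYP-D3(BJ)/def2-SVP, in the gas phase; at 1.0 kcal/mol or less a gap counts as too close to call; to get the zero-point-corrected energy, the harmonic vibrations' zero-point energy is added to the electronic energy.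

The methoxymethyl member comes to a barrier of 49.2 kcal/mol in electronic energy, the 4-(trifluoromethyl)phenyl member to one of 47.5 kcal/mol: the 4-(trifluoromethyl)phenyl member has the lower barrier, by 1.7 kcal/mol.

The barriers in the zero-point-corrected energy are 48.1 kcal/mol for the methoxymethyl member and 46.5 kcal/mol for the 4-(trifluoromethyl)phenyl member, a gap of 1.6 kcal/mol with the 4-(trifluoromethyl)phenyl member as the lower.

The methoxymethyl member's barrier moves by -1.1 kcal/mol from electronic energy to the zero-point-corrected energy, the 4-(trifluoromethyl)phenyl member's by -1.0 kcal/mol; the 4-(trifluoromethyl)phenyl member's barrier less the methoxymethyl member's makes a gap of -1.7 kcal/mol before the change and of -1.6 kcal/mol after, a move of 0.1 kcal/mol.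

Taking the counted pairs of the class together, 245 pairs of 186 reactions, a barrier's move has a median size of 1.0 kcal/mol, a gap's move one of 0.1 kcal/mol, and eight of ten gaps move by no more than 0.2 kcal/mol; 158 of the pairs have a gap that is called in electronic energy: in the zero-point-corrected energy the order is kept in 152 of these, turned round in none and too close to call in 6; this pair is one of those counted.

Should a further pair of this class come up, the gap in electronic energy stands for the gap in the zero-point-corrected energy, give or take 0.2 kcal/mol in eight cases of ten; against a gap's 0.1 kcal/mol, a barrier's own median move is 1.0 kcal/mol: twice as much or more; these numbers leave aside how near the harmonic treatment comes to the truth.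

For this pair the gap's move is 0.1 kcal/mol: within the 0.2 kcal/mol that covers eight cases of ten; and the order stands: the lower barrier is the 4-(trifluoromethyl)phenyl member's in electronic energy and in the zero-point-corrected energy.

How often such an estimate holds was counted on some computed cases of the class; for further cases it may hold less often.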